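Of the one bond that must form and the one that must break, which has changed less at the transition state? I write the step down: `COC[C:2](=[CH2:9])[CH2:3][B-:6](F)(F)[N+:8](C)=[CH2:4]>>COC[C:2]([CH2:9][CH2:4][N:8](C)[B:6](F)F)=[CH2:3]`.

As drawn, from left to right, this step is a transfer of the allyl group from boron to the imine carbon within the adduct of an allylborane with an imine, over a ring of six, giving an aminoborane.

I read the left side atom by atom. C2 carries a methoxymethyl group. It is double-bonded to C9 and single-bonded to C3. C3 is bonded to B6. B6 carries two fluorines and is bonded to N8. N8 carries a methyl group and is double-bonded to C4. B6 bears a formal negative charge, and N8 bears a formal positive one.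

Now the right side. C9-C4 forms. C3-B6 breaks. C2-C3 rises to a double bond. C9-C2 drops to a single bond, and so does N8-C4. The formal charges are gone. I trace the loop: C9, C2, C3, B6, N8, C4, and back to C9.

I have my questions. How long are the two bonds at the saddle point? How far has each come? Where does that point lie between the two ends? How high is the barrier, and where does the step end?

I begin with lengths. The reactant has C3-B6 measuring 1.65 Å at the reactant end of the path. The optimised saddle point has 2.08 Å for C9-C4 and 1.78 Å for C3-B6 at the transition state. At the other end of the path I find C9-C4 measuring 1.54 Å at the product end of the path.

Is this a true saddle point? The calculation finds a single imaginary frequency of 329i cm-1. Which bond carries the motion in that mode? C9-C4 makes up 86% of the stretching of the two forming and breaking bonds in the imaginary mode.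

Next, progress. I fix my terms: charges are IAO charges and bond orders are Wiberg bond orders in the IAO basis, at B3LYP-D3(BJ)/def2-SVP. C9-C4 stands at 41% of its change in bond order at the transition state, and C3-B6 stands at 24% of its change in bond order. That settles my opening question: at the transition state, C3-B6 is less advanced than C9-C4.

What about B6-N8, drawn single on both sides? The saddle point has a bond order of 0.84 for B6-N8 at the transition state.

Where does the saddle point lie? The two forming and breaking bonds have made 32% of their change in bond order on average, and this is an early transition state. Is there any intermediate on the way? The path has a single stage.

Now the energies. I set the convention: unless the sentence names something else, read every energy as free energy (harmonic, 1 atm) at B3LYP-D3(BJ)/def2-TZVP on geometries from B3LYP-D3(BJ)/def2-SVP in the gas phase and every barrier as measured from the reactant at its lowest located minimum. How high is the climb? The calculation gives a 6.3 kcal/mol barrier in free energy (harmonic, 1 atm) above the reactant at its lowest located minimum at B3LYP-D3(BJ)/def2-TZVP//B3LYP-D3(BJ)/def2-SVP in the gas phase.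

Where does the step end? It closes with a reaction energy that comes to -21.3 kcal/mol in free energy (harmonic, 1 atm) between the reactant and the product, each at its lowest located minimum at B3LYP-D3(BJ)/def2-TZVP//B3LYP-D3(BJ)/def2-SVP in the gas phase.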